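`C[B:5](C)[CH2:1]/[CH:8]=[CH:9]\c1cccc([N+](=O)[O-])c1`

This case concerns a boron atom that changes its carbon within one allylic unit. Boron B5 carries two methyl groups and, as its third substituent, the methylene carbon C1. C1 is joined to C8, which bears one hydrogen, and C8 is doubly bonded to C9. C9 bears one hydrogen and a phenyl ring with a nitro group meta to C9. The double bond is drawn cis, with C1 and the aryl ring as the two groups cis to each other. The step as drawn is `C[B:5](C)[CH2:1]/[CH:8]=[CH:9]\c1cccc([N+](=O)[O-])c1>>C[B:5](C)[C@@H:9](c1cccc([N+](=O)[O-])c1)[CH:8]=[CH2:1]`. Read from left to right, the equation takes boron away from C1 and places it on C9, at the other end of the three-carbon chain. Boron is bonded to three carbons on both sides, and both structures are neutral overall, the formal charges of the nitro group cancelling within that group. The two methyl groups travel with boron, and the aryl ring stays on C9. The chain keeps its atoms in the sequence C1, C8, C9. What alters is the place of the double bond: on the left it joins C8 and C9, next to the aryl ring, and on the right it joins C1 and C8, as a vinyl group with a methylene end. In the product, C9 bears boron, the aryl ring, the vinyl group and a hydrogen. Those four different substituents make it a stereocentre, drawn with one definite configuration. The reactant has no stereocentre. Each side has one carbon-carbon double bond and three bonds from boron to carbon, so the equation exchanges bonds of like kind. The question for the calculation is how high the saddle point between these two structures stands.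

Each number in a solvent rests on single points at the gas-phase geometries, in electronic energy at B3LYP-D3(BJ)/def2-SVP, and is set against the gas phase; the barrier is counted from the minimum at the reactant end of the path; up to 0.5 kcal/mol counts as about the same. The calculation assigns the passage of boron from C1 to C9 a barrier of 17.1 kcal/mol in the gas phase. The conductor-like model lowers the barrier by 0.8 kcal/mol in acetonitrile and lowers it by 0.4 kcal/mol in toluene: the second counts as about the same as in the gas phase. C9 is the atom that carries the aryl ring on both sides of the equation. SMD lowers the barrier by 0.6 kcal/mol in acetonitrile and lowers it by 0.2 kcal/mol in toluene: the second counts as about the same as in the gas phase. The two methyl groups on B5 stand outside the bonds that change. The conductor-like model and SMD lie within 0.5 kcal/mol of each other in the barrier, for each solvent. By charge is meant the IAO charge. The labelled atoms are boron B5, the methylene carbon C1, the alkene carbon C8 and the aryl-bearing alkene carbon C9, and at them B5-C9 forms, B5-C1 breaks, C1-C8 rises to a double bond and C8-C9 drops to a single bond. Signs aside, the labelled atoms bear 0.28 e less charge at the transition state than at the reactant end of the path. Of every 100 steps computed alike whose labelled atoms bear over 0.10 e less charge, signs aside, at the transition state, acetonitrile in the conductor-like model lowers the barrier in 31, leaves it about the same in 35 and raises it in 34: this step is one of the 31 with the lower barrier; in SMD acetonitrile lowers this step's barrier.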